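`C[Si](C)(C)C/C=[C:4]1/[CH2:1][C:7](=O)[O:2]1>>C[Si](C)(C)CC=[C:4]=[O:2].O=[C:7]=[CH2:1]`

`O=[C:7]1[CH2:1]/[C:4](=C/c2ccncc2)[O:2]1>>O=[C:7]=[CH2:1].C(c1ccncc1)=[C:4]=[O:2]`

The two reactions shown share their class: either one, taken from left to right as drawn, is a [2+2] cycloreversion of a 4-alkylidene beta-lactone to two ketenes.

The single change between the two structures is one group: a (trimethylsilyl)methyl group in the (trimethylsilyl)methyl member and a 4-pyridyl group in the 4-pyridyl member. On the left-hand side of each reaction stands one molecule with a four-membered ring. That ring runs from C4 through C1 and C7 to O2 and back to C4; C7 bears a carbonyl oxygen, and C4 is double-bonded to an unlabelled carbon outside the ring. On the right-hand side stand two ketenes, one containing C1 and C7, the other containing C4 and O2. In both reactions C1-C4 and C7-O2 break, C1-C7 rises to a double bond, and O2-C4 rises to a double bond. The varied group is bonded to the unlabelled carbon, one atom away from C4. In the (trimethylsilyl)methyl member a methylene carbon joins the silicon to that unlabelled carbon; in the 4-pyridyl member a carbon of the pyridine ring is bonded to it directly. On the right-hand side the group stands on the carbon double-bonded to C4, in the ketene containing O2.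

Two reaction energies within 1.0 kcal/mol of each other are too close to call; otherwise the more negative one is named as the lower; either member's reaction energy is a difference between the separate, relaxed molecules of the two sides: right-hand side less left-hand side; neither the level nor the medium changes: each number is a reaction energy at B3LYP-D3(BJ)/def2-SVP in the gas phase; the same structures, optimised at B3LYP-D3(BJ)/def2-SVP, are used for both kinds of energy, and the harmonic frequencies come from that level; in the free energies the temperature is 298.15 K and each molecule is an ideal gas at 1 atm; where one molecule becomes two, vibration is traded for the free motion of a further molecule, and the entropy so gained puts the reaction energy in free energy below the electronic one.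

The (trimethylsilyl)methyl member has a reaction energy of 31.0 kcal/mol in electronic energy, the 4-pyridyl member one of 28.1 kcal/mol; the two differ by 2.9 kcal/mol, with the 4-pyridyl member the lower.

In free energy the reaction energy of the (trimethylsilyl)methyl member is 13.5 kcal/mol and that of the 4-pyridyl member 10.6 kcal/mol, so that the 4-pyridyl member lies 2.9 kcal/mol lower.

The difference, the 4-pyridyl member's reaction energy less the (trimethylsilyl)methyl member's, is itself a reaction energy: that of a formal exchange, the 4-pyridyl member's reaction run forwards and the (trimethylsilyl)methyl member's run backwards.

The step from electronic energy to free energy changes the reaction energy of the (trimethylsilyl)methyl member by -17.5 kcal/mol and that of the 4-pyridyl member by -17.5 kcal/mol: the difference stays at -2.9 kcal/mol, the same to the tenth.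

For 39 pairs from 40 reactions of the class, the median shift of a reaction energy is 17.1 kcal/mol in size, the median change of a difference 0.3 kcal/mol; eight in ten differences change by 0.8 kcal/mol or less; for the 33 pairs that can be ranked in electronic energy, the ranking in free energy is the same in 31, reversed in none and too close to call in 2; this pair was itself counted.

Given a further pair from this class, the difference in electronic energy is kept as the estimate in free energy, with 0.8 kcal/mol either way covering eight cases out of ten; of the 33 ranked pairs the ranking survives in 31; one reaction energy alone shifts by 17.1 kcal/mol in the median, at least double the 0.3 kcal/mol of a difference; what is measured is the change of the kind of energy, not the error of the harmonic treatment.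

The rule holds exactly here: the difference is the same to the tenth at both settings; and the 4-pyridyl member keeps the lower reaction energy from electronic energy to free energy.

How often such an estimate holds was counted on some computed cases of the class; for further cases it may hold less often.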